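`[H]/N=C(\N)[N@@H+:5]([O-:4])[CH3:2]`

Both reactants carry the same reacting core. N5 bears a formal positive charge, a hydrogen, the methyl carbon C2 and the oxide oxygen O4, which bears the formal negative charge. In the product C2 sits on O4, and both N5 and O4 are drawn neutral. Between the two drawings C2-O4 forms and C2-N5 breaks.

What is changed? Only the fourth group on N5. In the carbamimidoyl member, `[H]/N=C(\N)[N@@H+:5]([O-:4])[CH3:2]>>[H]/N=C(\N)[NH:5][O:4][CH3:2]`, it is a carbon that holds a double bond to an imine nitrogen and a single bond to an amino group. In the amino member, `N[N@@H+:5]([O-:4])[CH3:2]>>N[NH:5][O:4][CH3:2]`, it is an amino nitrogen bonded directly to N5. The varied group therefore stands on an atom that gives up a bond, and one atom away from O4.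

What would one make of this from the structures alone? The forecaster reasoned that N5 gives up its cationic character as the bond to the methyl carbon lengthens and begins to acquire a lone pair. It expected an adjacent amino nitrogen to meet that emerging pair with a filled pair of its own, which would give repulsion and a slight penalty at the saddle point. The forecaster thought the carbamimidoyl carbon would pull electrons by conjugation and would thereby raise the energy of the reactant with its cationic N5, but it was mistaken about the conjugation: in the reactant N5 is saturated and has no lone pair, so the pull on it there is inductive. It also expected the developing pair on N5 to spread into the neighbouring carbon-nitrogen double bond. The forecaster therefore expected the carbamimidoyl member to have the lower barrier, with a gap of a few units of energy.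

A word on the energies: what follows is electronic energy at B3LYP-D3/TZVP in the gas phase wherever nothing else is named, with each barrier counted from the reactant as the data set optimised it on its own. The energies are the RGD1 data set's own, at B3LYP-D3/TZVP; the set assigned each saddle point to its reaction with a trained classifier and reports no path followed from any of them at a DFT level; bond orders and charges are ours, at B3LYP-D3(BJ)/def2-SVP on the data set's geometries.

Concerning which member comes out below the other, the blind forecast that the carbamimidoyl member would have the lower barrier holds: the barrier in electronic energy at B3LYP-D3/TZVP in the gas phase (above the reactant as the data set optimised it on its own) for the carbamimidoyl member, 59.4 kcal/mol, is lower than that for the amino member, 63.7 kcal/mol. For the size of the difference, the blind forecast of 4.0 kcal/mol for the gap by which the carbamimidoyl member would lie below the other, both barriers taken in electronic energy at B3LYP-D3/TZVP in the gas phase (above the reactant as the data set optimised it on its own), came out 0.3 kcal/mol too small, which counts as a hit. The calculation states it directly: the barrier in electronic energy at B3LYP-D3/TZVP in the gas phase (above the reactant as the data set optimised it on its own) of the carbamimidoyl member lies 4.3 kcal/mol below that of the amino member.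

How does each saddle point look? The group stands on N5. The bond to ask about is C2-N5, and here C2-N5 at the transition state of the amino member, 1.81 Å, is shorter than that bond at the transition state of the carbamimidoyl member, 1.85 Å. Turning to the other bond and to the migrating carbon, the two members are about the same in the C2-O4 distance and the charge on C2, all at the transition state. On the position of the saddle point, the transition state is central in both members.

What charge sits on the substituted nitrogen? For the meaning of these figures, the charges are IAO charges and the bond orders are of Wiberg's kind, in the IAO basis, at B3LYP-D3(BJ)/def2-SVP on the data set's geometries. At N5, the charge on N5 at the transition state of the amino member, 0.00 e, is more positive than that at the transition state of the carbamimidoyl member, -0.09 e. On the oxygen the optimised structures show a charge of -0.56 e on O4 at the transition state of the carbamimidoyl member and a charge of -0.58 e on O4 at the transition state of the amino member.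

What does each step give back? In the computed energies, the reaction energy in electronic energy at B3LYP-D3/TZVP in the gas phase (between the molecules of the two sides, each as the data set optimised it on its own) for the carbamimidoyl member, -12.5 kcal/mol, is lower than that for the amino member, -7.3 kcal/mol.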